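Begin with the neighbours of the moving bond. In `c1cc(ccc1C(F)(F)F)Cn1c[n:7][c:3]([C:4](=[O:2])[NH:5][c:6]2c[nH]c3cc(c(F)cc32)F)n1`, compound P, the carbonyl carbon C4 carries O2 and the triazole carbon C3, while N5 carries H5 and the indole carbon C6. In `c1ccc(c(-c2c(COc3nc([c:13]([NH:10][C:14]([c:11]4ccc(C(O)=O)cc4)=[O:8])[cH:9]c3)C(F)(F)F)c(C(C)C)on2)c1Cl)Cl`, compound Q, the carbonyl carbon C14 carries O8 and the benzene carbon C11, while N10 carries H10 and the pyridine carbon C13. Each shows a rotation about the bond from carbon to nitrogen in an N-aryl amide. What is alike at the moving part? Each nitrogen holds one hydrogen and one ring carbon, and each carbonyl carbon holds one ring carbon. What differs there? In compound P the ring nitrogen N7 sits directly on C3, whereas the ring on C11 in compound Q has carbon atoms alone, and a trifluoromethyl group sits on the pyridine carbon beside C13. OrbMol v2 (a neural network potential) supplied the energies and coordinates.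

What happens on the first axis? C6 and H5 of compound P trade places: C6 is on the side of O2 in the starting form, H5 in the final form. C4-N5 of compound P goes from 1.35 Å in the starting form to 1.44 Å at the top of the barrier and to 1.37 Å in the final form. At the top of the barrier the contact H5···N7 of compound P comes to 3.5 Å; it is 2.2 Å in the starting form and 4.0 Å in the final form. N5-C6 of compound P turns as well on the way, and the group joined through C4-C3 of compound P turns as well.

Now turn to the second drawing. The side of O8 of compound Q is held by C13 in the starting form and by H10 in the final form. The torsion angle O8-C14-N10-H10 of compound Q moves from about 170° through 77° at the top of the barrier to about 5°. The torsion O8-C14-N10-C13 of compound Q is about 0° in the starting form, -64° at the top of the barrier and about -160° in the final form. At the top of the barrier both groups on N10 of compound Q lean toward O8, one on each face of the carbonyl plane. C14-N10 of compound Q moves from 1.37 Å through 1.44 Å at the top of the barrier to 1.38 Å. In the starting form the sum of the three bond angles at N10 of compound Q is 359°, at the top of the barrier about 350°, in the final form 359°. At the top of the barrier the twist about C13-N10 (zero when flat) of compound Q comes to about 15°; it is about 35° in the starting form and about 40° in the final form. At the top of the barrier C14-C11 of compound Q comes to 1.49 Å; it is 1.50 Å in the starting form and 1.50 Å in the final form. C13-N10 of compound Q turns as well on the way, and a turn about C14-C11 of compound Q comes with the motion. OrbMol v2 mimics ωB97M-V in def2-TZVPD.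

What does each climb cost? Gas-phase electronic energy is meant, measured from the first minimum. The calculation gives a 22.0 kcal/mol barrier for compound P and a climb of 14.0 kcal/mol to the saddle point for compound Q. Each barrier comes from one starting conformer only. Where do the two ends lie? The end of compound P lies 7.0 kcal/mol above the start. Each molecule has a single located transition state here, and more may exist. The end minus the start of compound Q is 0.7 kcal/mol, too little to call one the lower. The barrier of compound P is 8.0 kcal/mol higher than that of compound Q. Look back at the drawings as you weigh that figure: compound P carries two fluorine atoms on its indole and a benzyl group on its triazole, and compound Q carries a carboxylic acid on its benzene ring and an isoxazole arm on its pyridine. The molecules differ in more than the groups beside the axis.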